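Student: If a paper quotes one barrier for this ring cleavage, what does the number look like at other levels of theory?

Tutor: Start with the structure, `C[CH:2]1[CH2:5][CH:8]=[C:3]=[CH:1][CH:4]1N`. It is a six-membered carbon ring. C4 carries the amino group and C2, its neighbour, carries a methyl group. C5 is a plain methylene between C2 and C8. The remaining three ring atoms, C8, C3 and C1, are joined by two cumulated double bonds, with C3 in the middle.

Now read the products, `N/[CH:4]=[CH:1]\[C:3]#[CH:8]` and `C[CH:2]=[CH2:5]`. Two ring bonds are cut: C4-C2 breaks and C5-C8 breaks. That sets C2 and C5 free as propene, where C2-C5 rises to a double bond. In the other fragment C8-C3 becomes a triple bond, C1-C3 drops to a single bond, and C4-C1 rises to a double bond, so the amino group ends up on the alkene carbon farther from the alkyne. At the saddle point the reacting atoms form a ring of six atoms.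

What stays open after this reading? How high is the barrier, and what does the reaction energy come to? How does each number look at the other levels?

A convention is needed before any energy: energies are given in electronic energy at B3LYP-D3(BJ)/def2-SVP in the gas phase, unless something else is named, and a barrier is counted from the minimum at the reactant end of the path. The saddle point and the minima on both sides were optimised at that level, and the other levels are single points on those structures.

For the geometry's own level the calculation finds a barrier of 33.9 kcal/mol in electronic energy above the minimum at the reactant end of the path at B3LYP-D3(BJ)/def2-SVP in the gas phase. Beside it stands a reaction energy in electronic energy between the minima at the two ends of the path at B3LYP-D3(BJ)/def2-SVP in the gas phase that comes to 0.2 kcal/mol.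

Next take the level whose name lacks only the dispersion term. Here the result is a barrier of 33.5 kcal/mol in electronic energy above the minimum at the reactant end of the path at B3LYP/def2-SVP//B3LYP-D3(BJ)/def2-SVP in the gas phase. As for the shift, set against B3LYP-D3(BJ)/def2-SVP, B3LYP/def2-SVP//B3LYP-D3(BJ)/def2-SVP moves the barrier, counted from the minimum at the reactant end of the path, by 0.4 kcal/mol, which counts as about the same, both in electronic energy in the gas phase. The two ends of the path are then separated by a reaction energy in electronic energy between the minima at the two ends of the path at B3LYP/def2-SVP//B3LYP-D3(BJ)/def2-SVP in the gas phase that comes to -3.7 kcal/mol.

The third level has another functional and another basis set. The single points yield a barrier of 39.1 kcal/mol in electronic energy above the minimum at the reactant end of the path at M06-2X/def2-TZVP//B3LYP-D3(BJ)/def2-SVP in the gas phase, and with it a reaction energy in electronic energy between the minima at the two ends of the path at M06-2X/def2-TZVP//B3LYP-D3(BJ)/def2-SVP in the gas phase that comes to -0.7 kcal/mol. For the shift, set against B3LYP-D3(BJ)/def2-SVP, M06-2X/def2-TZVP//B3LYP-D3(BJ)/def2-SVP raises the barrier, counted from the minimum at the reactant end of the path, by 5.2 kcal/mol, both in electronic energy in the gas phase.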